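Which groups sit on the reacting atoms in `COC(=O)C[C:9]1=[CH:2][CH2:6][C:3]1=O>>COC(=O)C[C:9]([CH:2]=[CH2:6])=[C:3]=O`? On the left, C9 carries a methylene group that leads on to the methyl ester group. C3 carries the carbonyl oxygen. C2 bears one hydrogen, and C6 bears two.

How are these atoms linked? As drawn, they make up a four-membered ring, in the order C9, C2, C6, C3 and back to C9. The ring holds a double bond between C9 and C2, and its ketone carbon, C3, is bonded to both C9 and C6. The molecule is a cyclobutenone, with the ester side chain on the alkene carbon next to the carbonyl.

What is lost on the right? The ring is gone, and the drawing shows one open chain built from the same atoms. C3-C6 breaks. That is the one bond lost, and no new bond forms between atoms that were apart.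

Which bonds change their order? C3-C9 rises to a double bond. C3 keeps its double bond to oxygen and is now the central carbon of a ketene. C2-C6 rises to a double bond, and C6 is now the methylene end of a vinyl group. C9-C2 drops to a single bond, and that vinyl group hangs on C9.

What stays as it was? The methylene and the ester group stand on C9 on both sides of the arrow, C2 keeps its hydrogen, and C6 keeps both of its hydrogens. Reactant and product are isomers. Counted in electron pairs, the pair of C3-C6 ends up between C2 and C6, and the pair of the ring double bond ends up between C9 and C3.

How high is the barrier to this ring opening? Each number in a solvent rests on single points at the gas-phase geometries, in electronic energy at B3LYP-D3(BJ)/def2-SVP, and is set against the gas phase; the barrier is counted from the minimum at the reactant end of the path; up to 0.5 kcal/mol counts as about the same. The calculation gives a barrier of 26.4 kcal/mol in the gas phase.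

Acetonitrile raises the barrier by 0.9 kcal/mol in the conductor-like model and raises it by 1.7 kcal/mol in SMD. Toluene raises the barrier by 0.5 kcal/mol in the conductor-like model and raises it by 1.5 kcal/mol in SMD: the first counts as about the same as in the gas phase. Acetonitrile and toluene leave the barrier about where the other does, 0.4 kcal/mol apart, both in the conductor-like model.

By charge is meant the IAO charge. As drawn, the labelled atoms are C9, C2, C6 and C3, and at them C3-C6 breaks, C3-C9 and C2-C6 rise to double bonds, and C9-C2 drops to a single bond. The labelled atoms bear about as much charge, whatever its sign, at the transition state as at the reactant end of the path. Take 100 steps computed alike whose labelled atoms bear about as much charge, signs aside, at the transition state: acetonitrile in the conductor-like model lowers the barrier in 48 of them, leaves it about the same in 35 and raises it in 17; this step is among the 17 with the higher barrier; in SMD acetonitrile raises this step's barrier.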